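`CC(C)C[CH2:3][C:4]Cl`

A: Start with the drawing. C4 carries a chlorine, is bonded to C3 and has no hydrogen. C3 is a methylene carbon: it holds H3 and a second hydrogen, and it bears a branched chain of four carbons.

B: And the step itself?

A: It runs `CC(C)C[CH2:3][C:4]Cl>>CC(C)C/[CH:3]=[CH:4]\Cl`. H3-C4 forms and H3-C3 breaks. C3-C4 rises to a double bond, and the chlorine stays on C4.

B: What class of step is that?

A: As drawn, from left to right, this step is a 1,2-shift of hydrogen in a singlet carbene.

B: Then two things are open. How high is the barrier, and how far does that number differ from level to level? Where do the geometries come from?

A: The saddle point and the minima on both sides were optimised at B3LYP-D3(BJ)/def2-SVP. Every other level is a single point on those geometries.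

B: Begin with the geometry's own level, then.

A: Energies are given in electronic energy at B3LYP-D3(BJ)/def2-SVP in the gas phase and a barrier is counted from the reactant at its lowest located minimum, unless something else is named. For the transfer of H3, the calculation gives an 8.2 kcal/mol barrier in electronic energy above the reactant at its lowest located minimum at B3LYP-D3(BJ)/def2-SVP in the gas phase. The step as a whole comes to a -62.6 kcal/mol reaction energy in electronic energy between the reactant and the product, each at its lowest located minimum at B3LYP-D3(BJ)/def2-SVP in the gas phase.

B: Keep the basis set and change the functional. What does PBE0-D3(BJ)/def2-SVP give?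

A: The same saddle point carries a 6.0 kcal/mol barrier in electronic energy above the reactant at its lowest located minimum at PBE0-D3(BJ)/def2-SVP//B3LYP-D3(BJ)/def2-SVP in the gas phase. From end to end, the step shows a -63.8 kcal/mol reaction energy in electronic energy between the reactant and the product, each at its lowest located minimum at PBE0-D3(BJ)/def2-SVP//B3LYP-D3(BJ)/def2-SVP in the gas phase. From B3LYP-D3(BJ)/def2-SVP to PBE0-D3(BJ)/def2-SVP//B3LYP-D3(BJ)/def2-SVP the barrier, counted from the reactant at its lowest located minimum, falls by 2.2 kcal/mol; both barriers are in electronic energy in the gas phase.

B: The basis set stays for one further functional. What comes out at ωB97X-D/def2-SVP?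

A: Here the step has a 7.2 kcal/mol barrier in electronic energy above the reactant at its lowest located minimum at ωB97X-D/def2-SVP//B3LYP-D3(BJ)/def2-SVP in the gas phase. Its two ends are separated by a -62.7 kcal/mol reaction energy in electronic energy between the reactant and the product, each at its lowest located minimum at ωB97X-D/def2-SVP//B3LYP-D3(BJ)/def2-SVP in the gas phase. From B3LYP-D3(BJ)/def2-SVP to ωB97X-D/def2-SVP//B3LYP-D3(BJ)/def2-SVP the barrier, counted from the reactant at its lowest located minimum, moves by 1.0 kcal/mol: the two values count as about the same; both barriers are in electronic energy in the gas phase.

B: Now change the functional and the basis set at once. What does M06-2X/6-311+G(d,p) give for H3?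

A: The transfer of H3 comes out with a 6.7 kcal/mol barrier in electronic energy above the reactant at its lowest located minimum at M06-2X/6-311+G(d,p)//B3LYP-D3(BJ)/def2-SVP in the gas phase. For the whole step, this single point gives a -62.1 kcal/mol reaction energy in electronic energy between the reactant and the product, each at its lowest located minimum at M06-2X/6-311+G(d,p)//B3LYP-D3(BJ)/def2-SVP in the gas phase. From B3LYP-D3(BJ)/def2-SVP to M06-2X/6-311+G(d,p)//B3LYP-D3(BJ)/def2-SVP the barrier, counted from the reactant at its lowest located minimum, falls by 1.5 kcal/mol; both barriers are in electronic energy in the gas phase.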